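We begin with what our forecaster had on the board: the structures, the bonds that change, the level, the medium and the question asked, and of the calculation's numbers it saw none. Let us write up the same thing: `c1ccc(n[c:9]1[Cl:8])-c1nc(N[C@@H]2CC(F)(CC2)F)nc(N[C@H]2CCC(F)(C2)F)n1.c1c[c:5]([O-:1])ccc1>>C1C[C@@H](CC1(F)F)Nc1nc(nc(n1)-c1ccc[c:9](n1)[O:1][c:5]1ccccc1)N[C@@H]1CC(F)(F)CC1.[Cl-:8]`. In kind, the step is an attack of an anionic nucleophile at a halogen-bearing aromatic carbon.

Let us read the drawing together. The ring that holds C9 is a pyridine. C9 carries Cl8 and stands next to the ring nitrogen, and the other carbon beside that nitrogen carries the triazine. The triazine bears two amino groups, and each of those carries a difluorocyclopentyl ring. In the phenoxide, O1 is bonded to C5 and bears the negative charge. As drawn, C9-O1 forms, C9-Cl8 breaks, and chloride leaves.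

Now the forecaster's reasoning. The forecaster reasoned that the ring nitrogen could carry the charge that builds up in the attack. The forecaster thought the triazine should help a little, and it thought the two amino groups would blunt that help. The forecaster judged chloride a moderate leaving group on such a ring and phenoxide a weak, soft oxygen nucleophile. It expected no deep addition intermediate, and it pictured a single concerted or nearly concerted step. In the forecaster's view the carbon-oxygen bond would be largely formed at the saddle point, and the carbon-chlorine bond would have stretched only moderately. The forecaster reasoned that in the gas phase the bare anion should bind strongly to the substrate, and that this binding would be lost at the reacting carbon. The forecaster expected that loss to raise the barrier. It expected the step as a whole to be exothermic, since it thought chloride the more stable anion in the gas phase. The forecaster judged that these two effects should be weighed against each other for the barrier.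

Now we turn to the calculation. Structures and energies stem from a neural network potential, OrbMol v2. The zero is the complex of the two partners, in gas-phase electronic energy.

How high is the climb? For the attack at C9 we write down a 22.4 kcal/mol barrier. The blind guess of 22.0 kcal/mol for the barrier was 0.4 kcal/mol too low. Across the whole step we have a reaction energy that comes to -18.1 kcal/mol between the two end minima, the products lying together as one complex. Just one starting arrangement and conformer of the partners was followed.

Next, the geometry. The charges and the Wiberg bond orders are from GFN2-xTB. The saddle point has a bond order of 0.56 for C9-O1 at the transition state, beside a bond order of 0.85 for C9-Cl8 and a bond order of 1.15 for C5-O1. Between the two partners, the phenoxide has given up electron density at the transition state, and the substrate has taken up electron density at the transition state.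

On to the lengths. For the new bond we put up C9-O1 at 1.38 Å at the product end of the path and C9-O1 at 1.71 Å in the transition structure. The guess of 1.85 Å for C9-O1 ended up 0.14 Å too long. For the bond to chlorine we put up C9-Cl8 at 1.76 Å in the path's first minimum and C9-Cl8 at 1.82 Å at the saddle. The guess of 2.10 Å for C9-Cl8 came out 0.28 Å too long. The potential approximates ωB97M-V with def2-TZVPD. To match DFT on similar steps, the energy of the saddle point was lowered by three tenths of a kcal/mol.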